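The forecaster reasoned that the chain in `C/[N:3]=[N:4]/[N:9]=[C:5](\C)N` would close at its two ends as a thermal ring closure of a conjugated four-atom unit. The drawn structures say what has to happen. N3 carries a methyl group and is doubly bonded to N4. N4 is singly bonded to N9, and N9 is doubly bonded to C5, which bears a methyl group and an amino group. In the product `C[N:3]1[N:4]=[N:9][C:5]1(C)N` the new bond C5-N3 forms, so a ring of four atoms results, made of three nitrogens and one carbon. C5-N9 drops to a single bond, N4-N9 rises to a double bond, and N4-N3 drops to a single bond.

From these structures the forecaster argued that the closure would cost the chain its conjugation and would build a small ring of poor stability. The product should then lie above the reactant, and the forecaster concluded that the transition state would come late on the path. It reasoned that the ends of the chain would have to twist for N3 and C5 to overlap, and that this twist would add to the cost. The forecaster thought that the amino group would push electron density onto C5 and would make the carbon a reluctant partner for the lone pair of N3. The forecaster expected the nitrogen lone pairs to repel one another in the ring, and the barrier was expected to be high for that reason. For the new bond, the forecaster expected a distance already on its way to the final single bond but still stretched beyond it.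

The calculation locates a saddle point in which the reacting atoms form a ring of four atoms, with a single imaginary frequency of 286i cm-1; the path has a single stage. The geometry comes first. The calculation gives C5-N3 at 1.93 Å at the transition state, against C5-N3 at 1.53 Å at the product end of the path. On this distance: the blind forecast of 1.98 Å for C5-N3 at the transition state is 0.05 Å longer than the calculated value and counts as a hit.

For the energies a convention is needed: the level is M06-2X/def2-TZVP//B3LYP-D3(BJ)/def2-SVP in the gas phase and the energies are given in electronic energy, unless something else is named; a barrier is counted from the minimum at the reactant end of the path. The calculation gives a 14.2 kcal/mol reaction energy in electronic energy between the minima at the two ends of the path at M06-2X/def2-TZVP//B3LYP-D3(BJ)/def2-SVP in the gas phase. For the climb to the saddle point it gives a barrier of 25.9 kcal/mol in electronic energy above the minimum at the reactant end of the path at M06-2X/def2-TZVP//B3LYP-D3(BJ)/def2-SVP in the gas phase. On the barrier: the blind forecast of 40.0 kcal/mol for the barrier in electronic energy above the minimum at the reactant end of the path at M06-2X/def2-TZVP//B3LYP-D3(BJ)/def2-SVP in the gas phase lies 14.1 kcal/mol over the calculated value.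

What remains is how far the bonds of the ring have come at the saddle point. For this question, the bond orders are of Wiberg's kind, in the IAO basis and the charges are IAO charges, at B3LYP-D3(BJ)/def2-SVP. The calculation gives C5-N3 with a bond order of 0.46 at the transition state and C5-N9 with a bond order of 1.09. Along the nitrogen chain it gives N4-N9 with a bond order of 1.53 and N4-N3 with a bond order of 1.40. For the new bond, C5-N3 stands at 50% of its change in bond order. On the position of the saddle point along the path: the blind forecast that the transition state would be late does not hold: this is a central transition state.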